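What has to be known before any energy is worth asking for? Start with what is drawn: `CO[c:7]1o[cH:3][cH:9][cH:1]1.C/[N:2]=[CH:4]/C1CC1>>CO[C@@:7]12O[C@@H:3]([CH:9]=[CH:1]1)[C@@H:4](C1CC1)[N:2]2C`. In the five-membered ring, C7 carries the methoxy group and stands next to the ring oxygen. C3, on the other side of that oxygen, carries a hydrogen. In the partner, N2 carries a methyl group, and C4 carries a cyclopropyl group and a hydrogen. C3-C4 and C7-N2 form. C4-N2 drops to a single bond, C3-C9 and C1-C7 drop to single bonds, and C9-C1 rises to a double bond.

The step drawn here, read from left to right, is a hetero-Diels-Alder reaction of a diene with a heterodienophile.

Where do the structures come from? The saddle point and the minima on both sides were optimised at B3LYP-D3(BJ)/def2-SVP, and each other level is a single point on those structures. At the saddle point the reacting atoms form a ring of six atoms, and the transition state is endo, with cyclopropyl as the reference group. How high is the barrier at the level that found these structures? What do the other levels give for the same saddle point, and how far do their numbers lie from the first?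

Unless the sentence names something else, read every energy as electronic energy at B3LYP-D3(BJ)/def2-SVP in the gas phase and every barrier as measured from the separated molecules. On that footing the calculation finds a 25.4 kcal/mol barrier above the separated molecules, in electronic energy at B3LYP-D3(BJ)/def2-SVP in the gas phase. The first single point yields a 21.9 kcal/mol barrier above the separated molecules, in electronic energy at PBE0-D3(BJ)/def2-SVP//B3LYP-D3(BJ)/def2-SVP in the gas phase. The second, with another functional and another basis set, yields a 27.9 kcal/mol barrier above the separated molecules, in electronic energy at ωB97M-V/def2-TZVP//B3LYP-D3(BJ)/def2-SVP in the gas phase.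

What of the two ends of the step, the separated reactants and the relaxed product? The optimised minima give a -3.3 kcal/mol reaction energy between the separate, relaxed molecules of the two sides, in electronic energy at B3LYP-D3(BJ)/def2-SVP in the gas phase. Beside it stands a -11.8 kcal/mol reaction energy between the separate, relaxed molecules of the two sides, in electronic energy at PBE0-D3(BJ)/def2-SVP//B3LYP-D3(BJ)/def2-SVP in the gas phase. The remaining single point gives a -6.9 kcal/mol reaction energy between the separate, relaxed molecules of the two sides, in electronic energy at ωB97M-V/def2-TZVP//B3LYP-D3(BJ)/def2-SVP in the gas phase.

How large is each difference in the barrier, counted against the level of the optimisation? Going from B3LYP-D3(BJ)/def2-SVP to PBE0-D3(BJ)/def2-SVP//B3LYP-D3(BJ)/def2-SVP, in electronic energy in the gas phase, lowers the barrier, counted from the separated molecules, by 3.5 kcal/mol. Then, going from B3LYP-D3(BJ)/def2-SVP to ωB97M-V/def2-TZVP//B3LYP-D3(BJ)/def2-SVP, in electronic energy in the gas phase, raises the barrier, counted from the separated molecules, by 2.5 kcal/mol.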